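Let us begin with what is drawn on the board: `Fc1c(F)c(F)c([C@H:9]([CH:5]=[CH2:1])[O:4][C:3](C(F)(F)F)=[NH:2])c(F)c1F>>Fc1c(F)c(F)c(/[CH:9]=[CH:5]\[CH2:1][NH:2][C:3](C(F)(F)F)=[O:4])c(F)c1F`. C9 carries the pentafluorophenyl ring, O4 and the alkene carbon C5. C3 carries the trifluoromethyl group and stands between O4 and N2. N2 bears one hydrogen, and C1 is the methylene end of the C5-C1 double bond.

The step drawn here, read from left to right, is a [3,3]-sigmatropic rearrangement of an allylic imidate to an amide (the Overman type).

Reading across the arrow, we see that N2-C1 forms and O4-C9 breaks. C3-O4 rises to a double bond, and C9-C5 rises to a double bond. N2-C3 drops to a single bond, and C5-C1 drops to a single bond. The six atoms N2, C3, O4, C9, C5 and C1 make up the ring at the transition state, and its shape is a chair.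

What might we say from the structures alone? The forecaster reasoned that the trifluoromethyl group on C3 should withdraw electron density from the imidate carbon, weaken the breaking carbon-oxygen bond and lower the barrier. The forecaster expected the pentafluorophenyl group to sit pseudoaxial in the chair leading to the cis alkene, and it thought this would push the barrier up. For the overall change, the forecaster reasoned that turning an imidate into an amide should be downhill because the new carbon-oxygen double bond would be stronger than the carbon-nitrogen double bond it replaces. The forecaster also expected conjugation of the new alkene with the aryl ring to help, and it thought the cis geometry would reduce that benefit.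

For the energies, the level is ωB97M-V/def2-TZVP//B3LYP-D3(BJ)/def2-SVP in the gas phase, the energies are given in electronic energy and a barrier is counted from the reactant at its lowest located minimum, unless something else is named. The calculation finds a barrier of 39.2 kcal/mol in electronic energy above the reactant at its lowest located minimum at ωB97M-V/def2-TZVP//B3LYP-D3(BJ)/def2-SVP in the gas phase. The blind forecast of 29.0 kcal/mol for the barrier in electronic energy above the reactant at its lowest located minimum at ωB97M-V/def2-TZVP//B3LYP-D3(BJ)/def2-SVP in the gas phase proved 10.2 kcal/mol too low.

Where does the count begin? The path has a starting point of its own, and from there we have a barrier of 25.4 kcal/mol in electronic energy above the minimum at the reactant end of the path at ωB97M-V/def2-TZVP//B3LYP-D3(BJ)/def2-SVP in the gas phase.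

Now the level of theory. Keeping the structures of the saddle point and of the minima on both sides as B3LYP-D3(BJ)/def2-SVP gave them, the barrier in electronic energy above the reactant at its lowest located minimum in the gas phase is 31.1 kcal/mol at B3LYP-D3(BJ)/def2-SVP, 31.8 kcal/mol at B3LYP-D3(BJ)/def2-TZVP, 38.1 kcal/mol at ωB97X-D/6-311+G(d,p), 39.6 kcal/mol at ωB97X-D/def2-TZVP and 39.2 kcal/mol at ωB97M-V/def2-TZVP.

We compare each with the level of the geometries. Set against B3LYP-D3(BJ)/def2-SVP, B3LYP-D3(BJ)/def2-TZVP//B3LYP-D3(BJ)/def2-SVP moves the barrier, counted from the reactant at its lowest located minimum, by 0.7 kcal/mol: the two values count as about the same; both barriers are in electronic energy in the gas phase. A second functional enters with its first basis set: set against B3LYP-D3(BJ)/def2-SVP, ωB97X-D/6-311+G(d,p)//B3LYP-D3(BJ)/def2-SVP raises the barrier, counted from the reactant at its lowest located minimum, by 7.0 kcal/mol; both barriers are in electronic energy in the gas phase. With its other basis set, set against B3LYP-D3(BJ)/def2-SVP, ωB97X-D/def2-TZVP//B3LYP-D3(BJ)/def2-SVP raises the barrier, counted from the reactant at its lowest located minimum, by 8.5 kcal/mol; both barriers are in electronic energy in the gas phase.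

Last comes the medium, with one solvent and two continuum models. At B3LYP-D3(BJ)/def2-SVP, in electronic energy, a conductor-like polarizable continuum model of toluene in place of the gas phase lowers the barrier, counted from the reactant at its lowest located minimum, by 1.3 kcal/mol, and at B3LYP-D3(BJ)/def2-SVP, in electronic energy, the SMD (solvation model based on density) continuum model of toluene in place of the gas phase lowers the barrier, counted from the reactant at its lowest located minimum, by 1.7 kcal/mol. The second solvent gets the same pair of models: at B3LYP-D3(BJ)/def2-SVP, in electronic energy, a conductor-like polarizable continuum model of acetonitrile in place of the gas phase lowers the barrier, counted from the reactant at its lowest located minimum, by 2.5 kcal/mol, and at B3LYP-D3(BJ)/def2-SVP, in electronic energy, the SMD (solvation model based on density) continuum model of acetonitrile in place of the gas phase lowers the barrier, counted from the reactant at its lowest located minimum, by 3.4 kcal/mol.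

Where does the step lead? The step ends at a -19.2 kcal/mol reaction energy in electronic energy between the reactant and the product, each at its lowest located minimum at ωB97M-V/def2-TZVP//B3LYP-D3(BJ)/def2-SVP in the gas phase. The blind forecast of -17.0 kcal/mol for the reaction energy in electronic energy between the reactant and the product, each at its lowest located minimum at ωB97M-V/def2-TZVP//B3LYP-D3(BJ)/def2-SVP in the gas phase proved 2.2 kcal/mol too high. The path shows a -33.1 kcal/mol reaction energy in electronic energy between the minima at the two ends of the path at ωB97M-V/def2-TZVP//B3LYP-D3(BJ)/def2-SVP in the gas phase. We also have a -36.8 kcal/mol reaction energy in electronic energy between the minima at the two ends of the path at B3LYP-D3(BJ)/def2-SVP in the gas phase.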